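The forecaster could see the two drawn molecules, the product ring, the list of bonds that change, and the level and medium asked about; it could see no energy, no length and no bond order. In the naming used below, partner A is `C=CC[N+:4](=[CH2:5])[O-:9]`, which bears N4, C5 and O9, and partner B is `[CH2:7]=[C:1](C)C`, which bears C1 and C7. Read from the drawings alone, the step joins a three-atom unit, O9, N4 and C5, to the two carbons of a double bond. C5-C1 forms and O9-C7 forms, so a ring closes. C1 carries two methyl groups and C7 is a methylene end, while C5 carries only hydrogens and N4 bears an allyl group. In the product C1 has four carbon neighbours.

From these features the forecaster reasoned that partner A would be a small and reactive unit. It reasoned that the leading orbital interaction should run from the occupied orbital of partner B to the empty orbital of partner A. The forecaster thought that the bigger lobe of that empty orbital should sit on C5 and would meet the smaller lobe of the double bond at C1. The two methyl groups at C1 were expected to get in the way of the approaching partner. The forecaster concluded that this orientation should be the more demanding of the two possible ones, and it reasoned that the barrier would still stay moderate. For the geometry, the forecaster argued that the weaker orbital match at C1 should keep C5-C1 long, while O9 was expected to come closer to the open methylene end C7. The forecaster judged that both contacts would remain longer than finished single bonds yet would already be developed, and it concluded that the transition state should be central.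

The geometry comes before the energy. The optimised saddle point has the reacting atoms in a ring of five, with C5-C1 at 2.15 Å at the transition state. The forecast of 2.30 Å for C5-C1 was 0.15 Å too long, which counts as a hit. The other contact of that ring is O9-C7 at 2.13 Å. On this carbon-oxygen distance, the forecast of 2.05 Å for O9-C7 was 0.08 Å too short, which counts as a hit.

An energy needs its convention stated: unless something else is named, an energy here is an electronic energy at ωB97M-V/def2-TZVP on geometries from B3LYP-D3(BJ)/def2-SVP in the gas phase, and a barrier is counted from the complex of the two partners. The climb to the saddle point is found as a barrier in electronic energy above the complex of the two partners at ωB97M-V/def2-TZVP//B3LYP-D3(BJ)/def2-SVP in the gas phase that comes to 20.9 kcal/mol. The blind forecast of 15.0 kcal/mol for the barrier in electronic energy above the complex of the two partners at ωB97M-V/def2-TZVP//B3LYP-D3(BJ)/def2-SVP in the gas phase was 5.9 kcal/mol too low.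

What remains is where the saddle point lies between the two ends of the path. One definition is needed for this: by bond order is meant the Wiberg bond order in the IAO basis, by charge the IAO charge, at B3LYP-D3(BJ)/def2-SVP. In the calculation, C5-C1 has covered 42% of the way to its product bond order at the transition state, and O9-C7 has covered 38% of the way to its product bond order. As to the position along the path, the blind forecast that the transition state would be central does not hold: the transition state is early.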